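`O=C(C1CC1)[C@@H]1C[C@@H:2]2[CH:6]=[N:4][C@H:1]1[N:8]=[N:9]2`

The bonds that have to go are C2-N9 and N8-C1. Those two bonds tie the N8 and N9 bridge to the carbons C1 and C2 of `O=C(C1CC1)[C@@H]1C[C@@H:2]2[CH:6]=[N:4][C@H:1]1[N:8]=[N:9]2`. Two bonds break, and the list holds no bond that forms between atoms unconnected in the reactant. Everything else is a change of order. C2-C6 rises to a double bond, and C1-N4 rises to a double bond. N4-C6 drops to a single bond. N9-N8 ends as the triple bond of `N#N`, and the ring that stays behind is `O=C(C1CC1)[C@H]1C=NC=CC1`. None of the bonds of the cyclopropyl carbonyl group is among those that change. Let us write the whole step on the board: `O=C(C1CC1)[C@@H]1C[C@@H:2]2[CH:6]=[N:4][C@H:1]1[N:8]=[N:9]2>>O=C(C1CC1)[C@@H]1C[CH:2]=[CH:6][N:4]=[CH:1]1.[N:9]#[N:8]`.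

How high is the saddle point of this loss of nitrogen? And when one of us quotes its barrier, which number is meant: counted from where, at which level, in which medium? We fix our terms now: energies are given in electronic energy at ωB97M-V/def2-TZVP//B3LYP-D3(BJ)/def2-SVP in the gas phase, unless something else is named, and a barrier is counted from the reactant at its lowest located minimum. For our step, the calculation gives an 11.5 kcal/mol barrier in electronic energy above the reactant at its lowest located minimum at ωB97M-V/def2-TZVP//B3LYP-D3(BJ)/def2-SVP in the gas phase.

From where do we count? One molecule enters this step, so there are no separated partners to consider. The path itself offers a starting point too, and it comes with an 11.5 kcal/mol barrier in electronic energy above the minimum at the reactant end of the path at ωB97M-V/def2-TZVP//B3LYP-D3(BJ)/def2-SVP in the gas phase.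

Now we keep the geometries and change the method. What does the same saddle point look like across the levels on our board? The barrier in electronic energy above the reactant at its lowest located minimum in the gas phase, always with the saddle point and the minima on both sides as optimised at B3LYP-D3(BJ)/def2-SVP, comes to 7.9 kcal/mol at B3LYP-D3(BJ)/def2-SVP, 7.2 kcal/mol at B3LYP/6-31G(d), 12.9 kcal/mol at ωB97X-D/def2-SVP, 11.6 kcal/mol at ωB97X-D/def2-TZVP and 11.5 kcal/mol at ωB97M-V/def2-TZVP.

We take the shifts one at a time, each against the level that produced the geometries. In electronic energy in the gas phase, the change from B3LYP-D3(BJ)/def2-SVP to B3LYP/6-31G(d)//B3LYP-D3(BJ)/def2-SVP moves the barrier, counted from the reactant at its lowest located minimum, by 0.7 kcal/mol, which counts as about the same. Next, in electronic energy in the gas phase, the change from B3LYP-D3(BJ)/def2-SVP to ωB97X-D/def2-SVP//B3LYP-D3(BJ)/def2-SVP raises the barrier, counted from the reactant at its lowest located minimum, by 5.0 kcal/mol. Then, in electronic energy in the gas phase, the change from B3LYP-D3(BJ)/def2-SVP to ωB97X-D/def2-TZVP//B3LYP-D3(BJ)/def2-SVP raises the barrier, counted from the reactant at its lowest located minimum, by 3.8 kcal/mol.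

Last comes the surrounding medium. What becomes of this saddle point once a continuum surrounds it? Going from the gas phase to the SMD (solvation model based on density) continuum model of toluene at B3LYP-D3(BJ)/def2-SVP, in electronic energy, raises the barrier, counted from the reactant at its lowest located minimum, by 1.2 kcal/mol. Next, going from the gas phase to the SMD (solvation model based on density) continuum model of acetonitrile at B3LYP-D3(BJ)/def2-SVP, in electronic energy, raises the barrier, counted from the reactant at its lowest located minimum, by 2.3 kcal/mol. And with one further model, going from the gas phase to a conductor-like polarizable continuum model of acetonitrile at B3LYP-D3(BJ)/def2-SVP, in electronic energy, raises the barrier, counted from the reactant at its lowest located minimum, by 1.8 kcal/mol.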